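The forecaster could see the drawn structures, the bonds that change, the level and the medium; no computed length, bond order or energy was available to it. The reactant is `CC(=O)/[CH:8]=[CH:7]/[CH2:6][O:9][C:2](C)=[CH2:4]` and the product is `CC(=O)[C@H:8]([CH2:4][C:2](C)=[O:9])[CH:7]=[CH2:6]`. As drawn, O9 links the methylene carbon C6 to C2, and C2 carries a methyl group and the terminal methylene C4. C6 is attached to C7, C7 is doubly bonded to C8, and C8 bears an acetyl group. In the step C4-C8 forms and O9-C6 breaks. C2-O9 rises to a double bond and C6-C7 rises to a double bond. C4-C2 drops to a single bond and C7-C8 drops to a single bond. The six reacting atoms form a ring of six atoms at the transition state, in the boat shape, with the carbonyl of the acetyl group on C8 s-cis to the reacting C7-C8 double bond.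

From these structures the forecaster reasoned toward a barrier in three steps. It reasoned that the methyl group on C2 would support the developing ketone and ease the reorganisation of the bonds. The forecaster argued that the conjugation of the acetyl group with the neighbouring double bond would be partly given up as C8 becomes tetrahedral, and that this would cost energy at the transition state. The boat arrangement was expected to suffer from eclipsing and from poorer orbital overlap than a chair, so the forecaster expected a penalty on top of an ordinary barrier for this kind of shift. For the geometry, the forecaster thought that the acetyl group would disfavour a cation-like allyl fragment, so that the formation of the new carbon-carbon bond should be somewhat advanced. The breaking carbon-oxygen bond was expected to be stretched to a corresponding degree. The forecaster pictured both partial bonds about midway between their values on the two sides, so that the transition state should lie central along the path.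

The geometry comes before the energy. For the new carbon-carbon bond the optimised saddle point has C4-C8 measuring 2.45 Å at the transition state, against C4-C8 measuring 1.54 Å at the product end of the path. The blind forecast of 2.20 Å for C4-C8 at the transition state was 0.25 Å too short. The ether bond starts with O9-C6 measuring 1.41 Å at the reactant end of the path, and the saddle point shows O9-C6 measuring 1.96 Å at the transition state. On this second length, the forecast of 1.95 Å for O9-C6 was 0.01 Å too short, which counts as a hit.

How far each bond has come is a question of bond orders; charges are IAO charges and bond orders are Wiberg bond orders in the IAO basis, at B3LYP-D3(BJ)/def2-SVP. The calculation finds a C4-C8 bond order of 0.26 at the transition state and an O9-C6 bond order of 0.40. In terms of progress, C4-C8 has covered 27% of the way to its product bond order, while O9-C6 has covered 58% of the way to its product bond order. C4-C8 thus lags behind, and has come less far than in the forecaster's picture of both bonds about midway. On average the two forming and breaking bonds stand at 43% of their change in bond order. As for the place of the saddle point, the blind forecast that the transition state would be central holds: the saddle point is central.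

There remains the height of the climb. By convention, barriers are counted from the reactant at its lowest located minimum; unless something else is named they are given in electronic energy, in the gas phase, at ωB97M-V/def2-TZVP//B3LYP-D3(BJ)/def2-SVP. For this boat path the computation yields a barrier in electronic energy above the reactant at its lowest located minimum at ωB97M-V/def2-TZVP//B3LYP-D3(BJ)/def2-SVP in the gas phase that comes to 36.2 kcal/mol. The blind forecast of 33.0 kcal/mol for the barrier in electronic energy above the reactant at its lowest located minimum at ωB97M-V/def2-TZVP//B3LYP-D3(BJ)/def2-SVP in the gas phase was 3.2 kcal/mol too low.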